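On seeing the structures, the forecaster thought that neither molecule should be activated. Here is the step as drawn: `C=CC[N:3]=[N+:8]=[N-:7].COC[C:6]#[CH:1]>>C=CC[n:3]1[n:8][n:7][cH:1][c:6]1COC`. The step drawn here, read from left to right, is a 1,3-dipolar cycloaddition of an azide to an alkyne. Partner A is `C=CC[N:3]=[N+:8]=[N-:7]`, which bears N3, N7 and N8, and partner B is `[CH:1]#[C:6]COC`, which bears C1 and C6. Read the drawing with me. N3 carries the allyl group, N7 is the free end of the azide chain, C6 carries the methoxymethyl group and C1 carries a hydrogen. Which bonds must form? N3-C6 and N7-C1 form, and a ring of five atoms closes.

What can you say about the barrier from this alone? The forecaster reasoned that the allyl group would be plain and that the ether arm would withdraw only weakly. It expected no strong pairing of donor and acceptor to ease the climb. The forecaster judged that the step should be slow. It expected the cost of bringing two molecules together to weigh on the barrier, and it thought that counting from the complex should trim that cost.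

And the geometry? The forecaster argued that both forming bonds should fall in the usual window for new carbon-nitrogen bonds. It expected N7-C1 to be shorter than N3-C6, with the methoxymethyl group on C6 as its reason. Where on the path should the transition state stand? The forecaster reasoned that a strongly exergonic step should reach it early, with both new bonds still long.

Now open the calculation, and start with the new bond at C6. The optimised transition state has an N3-C6 distance of 2.18 Å at the transition state. The forecast of 2.25 Å for N3-C6 turned out 0.07 Å too long, which counts as a hit. Go to the other end of the azide chain. There the saddle point has an N7-C1 distance of 2.19 Å. The forecast of 2.15 Å for N7-C1 turned out 0.04 Å too short, which counts as a hit. For scale, the calculation closes the ring with an N3-C6 distance of 1.36 Å at the product end of the path and an N7-C1 distance of 1.36 Å.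

How far have the bonds come, then? Here by bond order is meant the Wiberg bond order in the IAO basis, by charge the IAO charge, at B3LYP-D3(BJ)/def2-SVP. The saddle point carries an N3-C6 bond order of 0.27 at the transition state and an N7-C1 bond order of 0.30. On average the two forming bonds stand at 22% of their change in bond order. In the old framework you find an N3-N8 bond order of 1.47, an N8-N7 bond order of 2.12 and a C6-C1 bond order of 2.54. The blind forecast that the transition state would be early holds: this is an early transition state. Along the path the bonds change in one stage.

Which pair of frontier orbitals stands closer? The gap from the HOMO of partner A to the LUMO of partner B at B3LYP-D3(BJ)/def2-SVP, 7.7 eV, is larger than the gap from the HOMO of partner B to the LUMO of partner A at B3LYP-D3(BJ)/def2-SVP, 6.6 eV.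

What does all this cost? Energies come in now, and for them the level is ωB97M-V/def2-TZVP//B3LYP-D3(BJ)/def2-SVP in the gas phase, the energies are given in free energy (low modes after Grimme, 1 M) and a barrier is counted from the complex of the two partners, unless something else is named. The whole step comes with a -67.5 kcal/mol reaction energy between the minima at the two ends of the path, in free energy (low modes after Grimme, 1 M) at ωB97M-V/def2-TZVP//B3LYP-D3(BJ)/def2-SVP in the gas phase. Splitting the cost between the partners, the 18.2 kcal/mol of electronic energy to distort partner A, the 7.9 kcal/mol of electronic energy to distort partner B and the electronic interaction energy of -16.8 kcal/mol between them add up to the barrier of 9.3 kcal/mol in electronic energy above the separated molecules at B3LYP-D3(BJ)/def2-SVP in the gas phase. How high is the climb from the complex? The calculation arrives at a 21.8 kcal/mol barrier above the complex of the two partners, in free energy (low modes after Grimme, 1 M) at ωB97M-V/def2-TZVP//B3LYP-D3(BJ)/def2-SVP in the gas phase. The blind forecast of 26.0 kcal/mol for the barrier in free energy (low modes after Grimme, 1 M) above the complex of the two partners at ωB97M-V/def2-TZVP//B3LYP-D3(BJ)/def2-SVP in the gas phase turned out 4.2 kcal/mol too high.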